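What the forecaster could see was the pair of drawn molecules, the drawn product, the list of bonds that change and the s-trans shape of the enal in the transition state, meaning how its carbonyl group is turned against the reacting double bond beside it; what it could not see was any energy, any length or any bond order. The reaction is `C[C:6](C)=[N+:3]=[N-:8].C/[CH:1]=[CH:5]/C=O>>C[C:6]1(C)[N:3]=[N:8][C@@H:1](C)[C@@H:5]1C=O`, and partner A is `C[C:6](C)=[N+:3]=[N-:8]`, which bears N3, C6 and N8, and partner B is `C/[CH:1]=[CH:5]/C=O`, which bears C1 and C5. Read off the drawings, C6 bears two methyl groups and is joined to N3, which is joined in turn to the terminal N8. In partner B, C1 bears a methyl group and C5 bears the aldehyde group. C6-C5 forms and N8-C1 forms, so a five-membered ring closes in the product.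

From this the forecaster reasoned that both new bonds would be made in one transition state, with no intermediate. It reasoned that the two methyl groups on C6 should push up the filled frontier orbital of the diazo partner, and that the aldehyde group should pull down the empty orbital of the enal. The forecaster concluded that donation from the first partner into the second would be the main interaction. The forecaster judged that sending C6 to the carbon next to the aldehyde group, and N8 to the carbon with the methyl group, went against what the orbital coefficients would ask for. On top of this, the forecaster thought that the methyl groups around the reacting atoms and the cost of bringing two molecules together would add to the barrier. As to geometry, the forecaster assumed that the carbon-carbon contact would carry the main interaction, so that C6-C5 should be the shorter of the two distances and N8-C1 the longer. It reasoned that both distances would remain long against finished bonds and that the reacting carbons should be only partly pyramidalized, so that the transition state was expected to lie early.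

The optimised saddle point, characterised by a single imaginary frequency of 392i cm-1, has C6-C5 measuring 2.33 Å at the transition state. The forecast of 2.25 Å for C6-C5 was 0.08 Å too short, which counts as a hit. The product end of the same contact has C6-C5 measuring 1.56 Å at the product end of the path. For the carbon-nitrogen contact the saddle-point structure shows N8-C1 measuring 2.09 Å at the transition state. On this second distance, the forecast of 2.50 Å for N8-C1 was 0.41 Å too long. The guess that C6-C5 would be the shorter of the two distances did not hold.

How far the bonding has changed at that geometry is a separate question from the distances. A convention is needed here: charges are IAO charges and bond orders are Wiberg bond orders in the IAO basis, at B3LYP-D3(BJ)/def2-SVP. In these terms, C6-C5 has covered 31% of the way to its product bond order at the transition state, and N8-C1 has covered 39% of the way to its product bond order. The calculation also finds that the two forming bonds have made 35% of their change in bond order on average. Regarding the place of the saddle point on the path, the blind forecast that the transition state would be early holds: the transition state is early.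

The orbital energies of the separate partners can be set beside one another: the gap from the HOMO of partner B to the LUMO of partner A at B3LYP-D3(BJ)/def2-SVP, 5.9 eV, is larger than the gap from the HOMO of partner A to the LUMO of partner B at B3LYP-D3(BJ)/def2-SVP, 3.7 eV. At the saddle point itself, partner A has given up 0.16 e of charge at the transition state.

The remaining item is the height of the barrier. For all that follows, energies are given in free energy (low modes after Grimme, 1 M) at ωB97M-V/def2-TZVP//B3LYP-D3(BJ)/def2-SVP in the gas phase, unless something else is named, and a barrier is counted from the separated molecules. The choice of functional and basis set matters for this number: keeping the structures of the saddle point and of the minima on both sides as B3LYP-D3(BJ)/def2-SVP gave them, the barrier in free energy (low modes after Grimme, 1 M) above the separated molecules in the gas phase is 18.7 kcal/mol at B3LYP-D3(BJ)/def2-SVP, 26.8 kcal/mol at B3LYP/6-31G(d), 20.3 kcal/mol at M06-2X/6-311+G(d,p), 23.0 kcal/mol at M06-2X/def2-TZVP and 21.7 kcal/mol at ωB97M-V/def2-TZVP. The ring closure as a whole comes with a reaction energy of -22.5 kcal/mol in free energy (low modes after Grimme, 1 M) between the separate, relaxed molecules of the two sides at ωB97M-V/def2-TZVP//B3LYP-D3(BJ)/def2-SVP in the gas phase. The reference value for this case is a 21.7 kcal/mol barrier in free energy (low modes after Grimme, 1 M) above the separated molecules at ωB97M-V/def2-TZVP//B3LYP-D3(BJ)/def2-SVP in the gas phase. The blind forecast of 25.0 kcal/mol for the barrier in free energy (low modes after Grimme, 1 M) above the separated molecules at ωB97M-V/def2-TZVP//B3LYP-D3(BJ)/def2-SVP in the gas phase was 3.3 kcal/mol too high.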